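Start with the drawing, class: `C[C:4]1=[C:8](c2ncco2)[CH2:3][C:9](=[O:1])[CH2:2]1` is a five-membered cyclic ketone. What sits on the reacting atoms? C4 carries a methyl group and C8 carries an oxazolyl group. The carbonyl carbon C9 stands between the two methylene carbons C2 and C3. Here is the step as drawn, and you should read it from left to right: `C[C:4]1=[C:8](c2ncco2)[CH2:3][C:9](=[O:1])[CH2:2]1>>C[C:4]([C:8](c1ncco1)=[CH2:3])=[CH2:2].[C-:9]#[O+:1]`.

As drawn, from left to right, this step is a cheletropic loss of carbon monoxide from a cyclic ketone to a diene.

Which bonds change? C3-C9 and C2-C9 break. C3-C8 and C4-C2 each rise to a double bond, and C8-C4 drops to a single bond. The carbonyl carbon leaves with its oxygen.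

What would you expect from this? The forecaster reasoned that both bonds to C9 must stretch at once. It expected the carbonyl group to be only partly converted into carbon monoxide at the saddle point. The forecaster thought the new pi system would be only partly formed there. The methyl and oxazolyl groups should therefore give the barrier no great help. The forecaster reasoned that the loss of two sigma bonds would outweigh the two new pi bonds and the third bond of carbon monoxide. It expected conjugation with the oxazolyl ring to help the product. The step should still be uphill in electronic energy.

So how high is the climb? First the convention: the level is ωB97M-V/def2-TZVP//B3LYP-D3(BJ)/def2-SVP in the gas phase and the energies are given in electronic energy, unless something else is named; a barrier is counted from the reactant at its lowest located minimum. For this saddle point the calculation gives a barrier in electronic energy above the reactant at its lowest located minimum at ωB97M-V/def2-TZVP//B3LYP-D3(BJ)/def2-SVP in the gas phase that comes to 58.6 kcal/mol. The blind forecast of 50.0 kcal/mol for the barrier in electronic energy above the reactant at its lowest located minimum at ωB97M-V/def2-TZVP//B3LYP-D3(BJ)/def2-SVP in the gas phase came out 8.6 kcal/mol too low.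

Now walk through the kinds of energy. Next in line is a barrier in electronic energy with zero-point energy above the reactant at its lowest located minimum at ωB97M-V/def2-TZVP//B3LYP-D3(BJ)/def2-SVP in the gas phase that comes to 56.4 kcal/mol.

The enthalpy of activation is the heat content of the saddle point minus that of the reactant, with zero-point and thermal energy included.

You then meet a barrier in enthalpy above the reactant at its lowest located minimum at ωB97M-V/def2-TZVP//B3LYP-D3(BJ)/def2-SVP in the gas phase that comes to 56.7 kcal/mol. The step on to the harmonic treatment brings a barrier in free energy (harmonic, 1 atm) above the reactant at its lowest located minimum at ωB97M-V/def2-TZVP//B3LYP-D3(BJ)/def2-SVP in the gas phase that comes to 56.0 kcal/mol. What happens with the low modes? Here you find a barrier in free energy (low modes after Grimme, 1 atm) above the reactant at its lowest located minimum at ωB97M-V/def2-TZVP//B3LYP-D3(BJ)/def2-SVP in the gas phase that comes to 56.2 kcal/mol. And the standard state? The harmonic figure appears as a barrier in free energy (harmonic, 1 M) above the reactant at its lowest located minimum at ωB97M-V/def2-TZVP//B3LYP-D3(BJ)/def2-SVP in the gas phase that comes to 56.0 kcal/mol, and its partner is a barrier in free energy (low modes after Grimme, 1 M) above the reactant at its lowest located minimum at ωB97M-V/def2-TZVP//B3LYP-D3(BJ)/def2-SVP in the gas phase that comes to 56.2 kcal/mol.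

Where else can the count start? The minimum at the reactant end of the path is a starting point of its own. That zero brings a barrier in electronic energy above the minimum at the reactant end of the path at ωB97M-V/def2-TZVP//B3LYP-D3(BJ)/def2-SVP in the gas phase that comes to 58.6 kcal/mol.

Where does the step lead? The path ends at a reaction energy in electronic energy between the minima at the two ends of the path at ωB97M-V/def2-TZVP//B3LYP-D3(BJ)/def2-SVP in the gas phase that comes to 27.4 kcal/mol. A second figure for the same two ends is a reaction energy in electronic energy between the minima at the two ends of the path at B3LYP-D3(BJ)/def2-SVP in the gas phase that comes to 32.9 kcal/mol. Beside these stands a reaction energy in electronic energy between the separate, relaxed molecules of the two sides at ωB97M-V/def2-TZVP//B3LYP-D3(BJ)/def2-SVP in the gas phase that comes to 29.1 kcal/mol. As for the balance of the step, the blind forecast of 15.0 kcal/mol for the reaction energy in electronic energy between the separate, relaxed molecules of the two sides at ωB97M-V/def2-TZVP//B3LYP-D3(BJ)/def2-SVP in the gas phase came out 14.1 kcal/mol too low.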